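Two bonds have to be made in `CS(=O)(=O)[N:6]=[N+:7]=[N-:4].C[C:3]#[CH:1]>>CS(=O)(=O)[n:6]1[n:7][n:4][cH:1][c:3]1C`: N6-C3 and N4-C1. N6 carries the methanesulfonyl group, and N4 stands at the other end of the chain of three nitrogen atoms. On the alkyne, C3 bears the methyl group and C1 bears hydrogen. The new bonds join N6 to C3 and N4 to C1, so a five-membered ring closes, with the methyl-bearing carbon next to the nitrogen that carries the sulfonyl group. No bond is drawn as breaking: N6-N7, N7-N4 and C3-C1 remain as ring bonds of the product. The step drawn here, read from left to right, is a 1,3-dipolar cycloaddition of an azide to an alkyne.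

At the saddle point the reacting atoms form a ring of five atoms. This saddle point and the minima on both sides were optimised at B3LYP-D3(BJ)/def2-SVP in the gas phase, and each further level is a single point on those geometries. How high is the barrier at each level? What reaction energy does each level give? How far does each barrier stand from the value at the geometry's own level?

Unless something else is named, barriers are counted from the separated molecules and given in electronic energy, in the gas phase, at B3LYP-D3(BJ)/def2-SVP. The geometry's own level gives a barrier of 12.7 kcal/mol in electronic energy above the separated molecules at B3LYP-D3(BJ)/def2-SVP in the gas phase. The single points start with a barrier of 18.5 kcal/mol in electronic energy above the separated molecules at M06-2X/6-311+G(d,p)//B3LYP-D3(BJ)/def2-SVP in the gas phase. The next one carries a barrier of 21.9 kcal/mol in electronic energy above the separated molecules at M06-2X/def2-TZVP//B3LYP-D3(BJ)/def2-SVP in the gas phase. Turning to a second family of single points, the calculation yields a barrier of 17.1 kcal/mol in electronic energy above the separated molecules at ωB97X-D/def2-SVP//B3LYP-D3(BJ)/def2-SVP in the gas phase. Then comes a barrier of 18.1 kcal/mol in electronic energy above the separated molecules at ωB97X-D/6-311+G(d,p)//B3LYP-D3(BJ)/def2-SVP in the gas phase. The series closes with a barrier of 20.9 kcal/mol in electronic energy above the separated molecules at ωB97X-D/def2-TZVP//B3LYP-D3(BJ)/def2-SVP in the gas phase.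

Now the reaction energies, level by level in the same order. The geometry's own level gives a -67.8 kcal/mol reaction energy in electronic energy between the separate, relaxed molecules of the two sides at B3LYP-D3(BJ)/def2-SVP in the gas phase. The first two single points return a -66.1 kcal/mol reaction energy in electronic energy between the separate, relaxed molecules of the two sides at M06-2X/6-311+G(d,p)//B3LYP-D3(BJ)/def2-SVP in the gas phase and a -62.1 kcal/mol reaction energy in electronic energy between the separate, relaxed molecules of the two sides at M06-2X/def2-TZVP//B3LYP-D3(BJ)/def2-SVP in the gas phase. The next one has a -73.6 kcal/mol reaction energy in electronic energy between the separate, relaxed molecules of the two sides at ωB97X-D/def2-SVP//B3LYP-D3(BJ)/def2-SVP in the gas phase. The remaining two carry a -67.6 kcal/mol reaction energy in electronic energy between the separate, relaxed molecules of the two sides at ωB97X-D/6-311+G(d,p)//B3LYP-D3(BJ)/def2-SVP in the gas phase and a -64.5 kcal/mol reaction energy in electronic energy between the separate, relaxed molecules of the two sides at ωB97X-D/def2-TZVP//B3LYP-D3(BJ)/def2-SVP in the gas phase.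

The remaining question concerns each barrier set against the geometry's own level, taken once more in the same order. Going from B3LYP-D3(BJ)/def2-SVP to M06-2X/6-311+G(d,p)//B3LYP-D3(BJ)/def2-SVP, in electronic energy in the gas phase, raises the barrier, counted from the separated molecules, by 5.8 kcal/mol. Next, going from B3LYP-D3(BJ)/def2-SVP to M06-2X/def2-TZVP//B3LYP-D3(BJ)/def2-SVP, in electronic energy in the gas phase, raises the barrier, counted from the separated molecules, by 9.2 kcal/mol. For the second family, going from B3LYP-D3(BJ)/def2-SVP to ωB97X-D/def2-SVP//B3LYP-D3(BJ)/def2-SVP, in electronic energy in the gas phase, raises the barrier, counted from the separated molecules, by 4.4 kcal/mol. Then, going from B3LYP-D3(BJ)/def2-SVP to ωB97X-D/6-311+G(d,p)//B3LYP-D3(BJ)/def2-SVP, in electronic energy in the gas phase, raises the barrier, counted from the separated molecules, by 5.4 kcal/mol. Finally, going from B3LYP-D3(BJ)/def2-SVP to ωB97X-D/def2-TZVP//B3LYP-D3(BJ)/def2-SVP, in electronic energy in the gas phase, raises the barrier, counted from the separated molecules, by 8.2 kcal/mol.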